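How high is the barrier of the step below, and what does that number depend on? The groups on the reacting atoms can be read off `CC(=O)[N-:5][N+:9](C)=[CH2:8].COB(OC)[C:6]#[CH:2]>>COB(OC)[C:6]1=[CH:2][CH2:8][N:9](C)[N:5]1C(C)=O`. In `[CH2:8]=[N+:9](C)[N-:5]C(C)=O`, C8 is a methylene carbon joined by a double bond to N9, which bears a methyl group and the positive charge, and N5, bonded to N9, bears an acetyl group and the negative charge. In `[CH:2]#[C:6]B(OC)OC`, C6 carries the boron atom with its two methoxy groups and C2 carries a hydrogen. Two bonds form, C8-C2 and N5-C6, while C8-N9 drops to a single bond and C2-C6 drops from a triple to a double bond. The product `COB(OC)C1=CCN(C)N1C(C)=O` holds a five-membered ring.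

The step drawn here, read from left to right, is a 1,3-dipolar cycloaddition of an azomethine imine to an alkyne.

From the structures the forecaster reasoned that both partners must bend in the transition state. It reasoned that the dipole gives up its delocalized system there. The forecaster judged the barrier from these two costs. The forecaster reasoned further that the pi bond of the alkyne and the pi system of the dipole give way to two new bonds. It expected the reaction to release energy on that account. It expected a further gain from a conjugated double bond next to boron and nitrogen in the product.

Unless something else is named, an energy here is an electronic energy at ωB97M-V/def2-TZVP on geometries from B3LYP-D3(BJ)/def2-SVP in the gas phase and a barrier is counted from the separated molecules. Start with the bare electronic energy. The calculation gives a barrier that comes to 9.5 kcal/mol above the separated molecules, in electronic energy at ωB97M-V/def2-TZVP//B3LYP-D3(BJ)/def2-SVP in the gas phase. The blind forecast of 16.0 kcal/mol for the barrier in electronic energy above the separated molecules at ωB97M-V/def2-TZVP//B3LYP-D3(BJ)/def2-SVP in the gas phase lies 6.5 kcal/mol over the calculated value.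

Now the kind of energy changes, one step at a time. With zero-point energy included, the step has a barrier that comes to 10.6 kcal/mol above the separated molecules, in electronic energy with zero-point energy at ωB97M-V/def2-TZVP//B3LYP-D3(BJ)/def2-SVP in the gas phase. Enthalpy gives a barrier that comes to 10.1 kcal/mol above the separated molecules, in enthalpy at ωB97M-V/def2-TZVP//B3LYP-D3(BJ)/def2-SVP in the gas phase. Free energy brings a barrier that comes to 23.8 kcal/mol above the separated molecules, in free energy (harmonic, 1 atm) at ωB97M-V/def2-TZVP//B3LYP-D3(BJ)/def2-SVP in the gas phase.

The low-mode treatment after Grimme places the entropy of each vibration between that of a harmonic oscillator and that of a free rotor, with softer vibrations standing closer to the rotor, while zero-point energy and enthalpy stay harmonic. With that treatment the step shows a barrier that comes to 24.6 kcal/mol above the separated molecules, in free energy (low modes after Grimme, 1 atm) at ωB97M-V/def2-TZVP//B3LYP-D3(BJ)/def2-SVP in the gas phase. The standard state is the remaining setting. The harmonic treatment then gives a barrier that comes to 21.9 kcal/mol above the separated molecules, in free energy (harmonic, 1 M) at ωB97M-V/def2-TZVP//B3LYP-D3(BJ)/def2-SVP in the gas phase. The low-mode treatment gives a barrier that comes to 22.7 kcal/mol above the separated molecules, in free energy (low modes after Grimme, 1 M) at ωB97M-V/def2-TZVP//B3LYP-D3(BJ)/def2-SVP in the gas phase.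

The count can also start at the complex that the two partners form. That zero yields a barrier that comes to 15.1 kcal/mol above the complex of the two partners, in electronic energy at ωB97M-V/def2-TZVP//B3LYP-D3(BJ)/def2-SVP in the gas phase. The free-energy counterpart is a barrier that comes to 15.0 kcal/mol above the complex of the two partners, in free energy (harmonic, 1 atm) at ωB97M-V/def2-TZVP//B3LYP-D3(BJ)/def2-SVP in the gas phase. How far apart do the two zeros lie? Counted from the complex of the two partners the barrier in electronic energy at B3LYP-D3(BJ)/def2-SVP in the gas phase is 9.2 kcal/mol higher than counted from the separated molecules. The depth of the complex is no sharp number here: in a double-zeta basis close partners borrow each other's basis functions, and that lowers both the complex and the transition state by a few kcal/mol against the separated molecules.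

Where does the step lead? The path ends with a reaction energy that comes to -48.8 kcal/mol between the minima at the two ends of the path, in electronic energy at ωB97M-V/def2-TZVP//B3LYP-D3(BJ)/def2-SVP in the gas phase. The companion figure is a reaction energy that comes to -47.3 kcal/mol between the minima at the two ends of the path, in electronic energy at B3LYP-D3(BJ)/def2-SVP in the gas phase. The final figure is a reaction energy that comes to -60.7 kcal/mol between the separate, relaxed molecules of the two sides, in electronic energy at ωB97M-V/def2-TZVP//B3LYP-D3(BJ)/def2-SVP in the gas phase. The blind forecast of -48.0 kcal/mol for the reaction energy in electronic energy between the separate, relaxed molecules of the two sides at ωB97M-V/def2-TZVP//B3LYP-D3(BJ)/def2-SVP in the gas phase lies 12.7 kcal/mol over the calculated value.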